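Which way round does a methyl-bearing diene join an unsaturated aldehyde, and how high is the barrier on each way?

All four paths start from the same two molecules, the diene `C[C:5]([CH:9]=[CH2:3])=[CH2:2]` and the aldehyde `C/[CH:7]=[CH:6]/C=O`. In the diene, C5 carries the methyl group, and the open ends are C2 and C3. In the aldehyde, C7 carries the methyl group and C6 carries the formyl group. There are two ways to pair these ends. In the meta pairing, C3-C7 and C2-C6 form: `C[C:5]([CH:9]=[CH2:3])=[CH2:2].C/[CH:7]=[CH:6]/C=O>>C[C:5]1=[CH:9][CH2:3][C@H:7](C)[C@@H:6](C=O)[CH2:2]1`. In the para pairing, C3-C6 and C2-C7 form: `C[C:5]([CH:9]=[CH2:3])=[CH2:2].C/[CH:7]=[CH:6]/C=O>>C[C:5]1=[CH:9][CH2:3][C@H:6](C=O)[C@@H:7](C)[CH2:2]1`. The meta pairing ends in `C[C:5]1=[CH:9][CH2:3][C@H:7](C)[C@@H:6](C=O)[CH2:2]1`, the para pairing in `C[C:5]1=[CH:9][CH2:3][C@H:6](C=O)[C@@H:7](C)[CH2:2]1`. In each pairing, C9-C5 rises to a double bond, while C3-C9, C5-C2 and C7-C6 each drop to a single bond. Each pairing then goes by two names, exo and endo, with the same bonds under both names. That makes four paths: exo meta, endo meta, exo para and endo para. On all four, the reacting atoms form a ring of six atoms at the transition state, and the diene is s-cis.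

To follow the bonds, one convention is needed: by bond order is meant the Wiberg bond order in the IAO basis, by charge the IAO charge, at B3LYP-D3(BJ)/def2-SVP. The questions are these. How far have the new bonds come at each transition state? How high is each barrier? Of the two new bonds, which has come further?

Take the exo meta path. The two forming bonds have made 37% of their change in bond order on average at the transition state of the exo meta path. The calculation assigns it a synchronicity of 0.73 at the transition state of the exo meta path. For the height, one more convention: unless something else is named, an energy here is an electronic energy at ωB97M-V/def2-TZVP on geometries from B3LYP-D3(BJ)/def2-SVP in the gas phase, and a barrier is counted from the separated molecules. This route comes to a barrier on the exo meta path of 20.7 kcal/mol in electronic energy above the separated molecules at ωB97M-V/def2-TZVP//B3LYP-D3(BJ)/def2-SVP in the gas phase.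

Keep the meta pairing and change the name to endo. The two forming bonds have made 36% of their change in bond order on average at the transition state of the endo meta path, and the optimised structure has a synchronicity of 0.66 at the transition state of the endo meta path. This route shows a barrier on the endo meta path of 19.0 kcal/mol in electronic energy above the separated molecules at ωB97M-V/def2-TZVP//B3LYP-D3(BJ)/def2-SVP in the gas phase.

Now turn to the para pairing, with exo. The two forming bonds have made 37% of their change in bond order on average at the transition state of the exo para path, and the structure has a synchronicity of 0.70 at the transition state of the exo para path. The calculation arrives at a barrier on the exo para path of 19.7 kcal/mol in electronic energy above the separated molecules at ωB97M-V/def2-TZVP//B3LYP-D3(BJ)/def2-SVP in the gas phase.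

The last of the four is endo para. The two forming bonds have made 35% of their change in bond order on average at the transition state of the endo para path, with a synchronicity of 0.63 at the transition state of the endo para path. This route has a barrier on the endo para path of 18.7 kcal/mol in electronic energy above the separated molecules at ωB97M-V/def2-TZVP//B3LYP-D3(BJ)/def2-SVP in the gas phase.

Can the four be told apart? Across the series there is a range of 2.0 kcal/mol between the lowest and the highest value of the barrier in electronic energy above the separated molecules at ωB97M-V/def2-TZVP//B3LYP-D3(BJ)/def2-SVP in the gas phase in the series. Set the two endo paths side by side. The barrier in electronic energy above the separated molecules at ωB97M-V/def2-TZVP//B3LYP-D3(BJ)/def2-SVP in the gas phase of the endo meta path and that of the endo para path lie 0.3 kcal/mol apart, which counts as about the same. On these two, the endo para path and the endo meta path lie too close to name a winner.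

What about the other pairs of paths? The barrier in electronic energy above the separated molecules at ωB97M-V/def2-TZVP//B3LYP-D3(BJ)/def2-SVP in the gas phase on the endo para path, 18.7 kcal/mol, is lower than that on the exo meta path, 20.7 kcal/mol. Meanwhile, the barrier in electronic energy above the separated molecules at ωB97M-V/def2-TZVP//B3LYP-D3(BJ)/def2-SVP in the gas phase on the endo meta path, 19.0 kcal/mol, and that on the exo para path, 19.7 kcal/mol, are about the same.

And the two ends of the reaction, once the product has relaxed? In rising order of the reaction energy in electronic energy between the separate, relaxed molecules of the two sides at ωB97M-V/def2-TZVP//B3LYP-D3(BJ)/def2-SVP in the gas phase: the endo meta path, -42.6 kcal/mol, and the endo para path, -42.6 kcal/mol, and the exo meta path, -42.6 kcal/mol, and the exo para path, -42.6 kcal/mol, about the same.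

Where on the way do the saddle points stand? In the calculation, the transition state is early in all four paths.

That leaves the two new bonds. Take the meta pairing. At the transition state of the exo meta path, C3-C7 is further along than C2-C6. Likewise, C3-C7 is further along than C2-C6 at the transition state of the endo meta path. Now take the para pairing. C2-C7 is further along than C3-C6 at the transition state of the exo para path. Likewise, C2-C7 is further along than C3-C6 at the transition state of the endo para path.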